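Which bonds have to be made, and which have to change their order, when the step `c1ccc([C:1]#[N+:4][S-:8])cc1.[CH2:9]=[CH2:6]>>c1ccc([C:1]2=[N:4][S:8][CH2:6][CH2:9]2)cc1` runs from left to right?

As drawn, from left to right, this step is a 1,3-dipolar cycloaddition of a nitrile sulfide to an alkene.

Two bonds form, C1-C9 and S8-C6, and each of them joins one end of the chain C1, N4, S8 to one carbon of the alkene. Two bonds of the reactants change as well: the triple bond C1-N4 drops to a double bond, and the double bond C9-C6 drops to a single bond. No bond is lost outright, and every pair of atoms joined in the reactants stays joined in the product.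

The molecule `[S-:8][N+:4]#[C:1]c1ccccc1` is the nitrile sulfide. Its C1 carries a phenyl ring and has a triple bond to N4, and N4 has a single bond to S8, the end of the chain. As drawn, N4 bears the formal positive charge and S8 the formal negative charge, so the molecule as a whole is neutral. The alkene `[CH2:9]=[CH2:6]` is ethene, with C9 and C6 as two methylene ends and no substituent on either. The phenyl ring takes part in none of the bond changes and stays on C1.

The product `c1ccc([C:1]2=[N:4][S:8][CH2:6][CH2:9]2)cc1` holds a new five-membered ring, and both formal charges are gone from it. In that ring C1 bears the phenyl ring, N4 and C9, S8 bears N4 and C6, and C9 and C6 remain methylene groups.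

Geometries from B3LYP-D3(BJ)/def2-SVP; on them electronic energies in the gas phase, barriers from the separated molecules.

This step's barrier reads 9.2 kcal/mol at M06-2X/def2-TZVP and 8.2 kcal/mol at ωB97M-V/def2-TZVP, a move by -1.0 kcal/mol.

Eight of ten of the 453 steps of its class computed alike show a move between -2.0 kcal/mol and -0.9 kcal/mol, with a median of -1.4 kcal/mol: this step lies inside that span.

A next step of this class computed alike: its barrier at M06-2X/def2-TZVP plus the class's median, give or take 0.6 kcal/mol, is what to expect at ωB97M-V/def2-TZVP: it held in eight of ten or more of these steps.

Held against this step: the sum, 7.8 kcal/mol, lies 0.4 kcal/mol from the barrier at ωB97M-V/def2-TZVP, 8.2 kcal/mol: inside the allowance.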